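`C[C:1]#[N+:8][O-:2].COC[C:5]#[CH:6]>>COC[c:5]1[o:2][n:8][c:1](C)[cH:6]1`

`C[C:1]#[N+:8][O-:2].COB(OC)[C:5]#[CH:6]>>COB(OC)[c:5]1[o:2][n:8][c:1](C)[cH:6]1`

As drawn, from left to right, either reaction is a 1,3-dipolar cycloaddition of a nitrile oxide to an alkyne.

The methoxymethyl member and the dimethoxyboryl member start from the same nitrile oxide, acetonitrile oxide, whose carbon C1 carries a methyl group and is triply bonded to N8; N8 bears the formal positive charge and is joined to O2, which bears the formal negative charge. The partner in each is a terminal alkyne, with C5 and C6 joined by the triple bond and a hydrogen on C6. In both members two bonds form, C1-C6 and O2-C5, and no bond breaks as drawn. The bonds C1-N8 and C6-C5, triple in the reactants, are drawn as ring bonds in the product. The one group that is changed stands directly on C5, an atom that gains a new bond to O2: the methoxymethyl member has a methylene carbon there, carrying a methoxy group, and the dimethoxyboryl member has a boron atom, carrying two methoxy groups. Each product is an isoxazole, a five-membered ring running C1, N8, O2, C5, C6, with the methyl group on C1 and the hydrogen on C6. The methoxymethyl member's product carries the methoxymethyl group on C5, and the dimethoxyboryl member's the dimethoxyboryl group.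

The geometries come from B3LYP-D3(BJ)/def2-SVP for both kinds of energy, the harmonic frequencies from the same level; all barriers here come from one level, B3LYP-D3(BJ)/def2-SVP, in the gas phase; both members' barriers are counted from the separated molecules; which barrier is the lower is said only for gaps over 1.0 kcal/mol; a free energy here means 298.15 K and an ideal gas at 1 atm for every molecule; two freely moving molecules have become one body at the saddle point, which trades translation and rotation for vibration, and the free energy counts this trade where the electronic energy does not.

In electronic energy the calculation gives 9.3 kcal/mol for the methoxymethyl member and 6.5 kcal/mol for the dimethoxyboryl member: the two lie 2.8 kcal/mol apart, and the dimethoxyboryl member has the lower barrier.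

The methoxymethyl member's barrier stands at 20.5 kcal/mol and the dimethoxyboryl member's at 18.6 kcal/mol in free energy, a gap of 1.9 kcal/mol with the dimethoxyboryl member as the lower.

The methoxymethyl member's barrier moves by +11.2 kcal/mol from electronic energy to free energy, the dimethoxyboryl member's by +12.1 kcal/mol; the gap, the dimethoxyboryl member's barrier less the methoxymethyl member's, goes from -2.8 kcal/mol to -1.9 kcal/mol: a move of 0.9 kcal/mol.

For the 244 pairs counted in this class, which 171 reactions make up, a gap moves by 0.6 kcal/mol in the median where a barrier moves by 12.2 kcal/mol (sizes alone), and by 1.3 kcal/mol or less in eight pairs of ten; of the 130 pairs whose gap is called in electronic energy, the order in free energy is the same in 106, the reverse in 1 and too close to call in 23; the class's count takes in this pair too.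

If a further pair of this class is in question, what the gap is in electronic energy serves as the estimate in free energy, and eight of ten stay within 1.3 kcal/mol of that; a single barrier is another matter: its median move, 12.2 kcal/mol, is at least twice the gap's, 0.6 kcal/mol; these numbers leave aside how near the harmonic treatment comes to the truth.

Worked on this pair: a move of 0.9 kcal/mol, within the allowance of 1.3 kcal/mol; and the order stands: the lower barrier is the dimethoxyboryl member's in electronic energy and in free energy.

How often such an estimate holds was counted on some computed cases of the class; for further cases it may hold less often.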